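The forecaster's first thought on seeing these two molecules would have been that nothing here looks eager to react. Let me put the structures up so you can see what it saw. One reactant is `C[CH2:1][C:3](=O)O`, the other is `N[NH:8]N`, and the products are `C[CH3:1]` and `N[N:8](N)[C:3](=O)O`. Read the labels with me. C1 is the methylene carbon next to the carboxyl carbon C3. N8 is the middle nitrogen of the chain of three, and it carries H8. What has to change? C1-C3 breaks and N8-H8 breaks; C1-H8 forms and C3-N8 forms. The four reacting atoms make a ring of four atoms at the transition state.

Now the reasoning, made from the structures alone. The forecaster reasoned that the carbon-carbon bond beside a carboxyl group is a strong one. It thought that C1 would find only weak support as a centre taking on negative charge. The forecaster judged the bond from N8 to H8 to be no unusually acidic one. What spoke for the reaction? The forecaster argued that the lone pair on N8 could begin to bind C3 while the carbon-carbon bond was still partly there, and it thought the carboxyl carbon electrophilic enough to accept that. Against this it expected a cost from the small ring, and it expected the hydrogen to have an awkward move between two heavy atoms. From all this the forecaster concluded that the barrier should exceed that of a simple proton transfer. For the geometry it expected the new bond from C3 to N8 to be partly made at the saddle point. It expected the bond from N8 to H8 to be stretched only moderately, since the forecaster thought the hydrogen would respond later than the heavy atoms. With making and breaking judged about evenly accomplished, the forecaster guessed a central transition state.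

The energies are electronic energies at B3LYP-D3/TZVP in the gas phase, each side as the set optimised it, each molecule on its own: the energies and the saddle point come from the RGD1 data set, which assigned the saddle point to this reaction with a trained classifier and reports no path followed from it at a DFT level. Ours are the bond orders (Wiberg, IAO basis) and the IAO charges, at B3LYP-D3(BJ)/def2-SVP on the set's geometries.

Where do you look in a saddle point of this kind? Begin with the heavy-atom bond that forms. The optimised structure has C3-N8 measuring 1.70 Å at the transition state, with a C3-N8 bond order of 0.63. On that length: the forecast of 1.90 Å for C3-N8 came out 0.20 Å too long. Next the hydrogen and the nitrogen that it sits on in the reactant. Here the geometry shows N8-H8 measuring 1.22 Å at the transition state, and an N8-H8 bond order of 0.49 goes with it. The forecast of 1.32 Å for N8-H8 came out 0.10 Å too long, which counts as a hit.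

The other two sides of the ring complete the picture. The saddle point has C1-C3 measuring 2.09 Å and C1-H8 measuring 1.49 Å. Their bond orders are a C1-C3 bond order of 0.38 and a C1-H8 bond order of 0.29.

How far has each bond come? For the two bonds at C3: C1-C3 has made 61% of its change in bond order, and C3-N8 has made 58% of its change in bond order. For the two bonds to H8: N8-H8 has made 46% of its change in bond order, and C1-H8 has made 30% of its change in bond order. Set beside one another, C1-C3 and C3-N8 are about equally far along at the transition state, while C3-N8 is further along than C1-H8 at the transition state. Over the whole ring, the four forming and breaking bonds have made 49% of their change in bond order on average at the transition state, and the analysis assigns a synchronicity of 0.85 at the transition state. As to where the saddle point lies between the two sides, the blind forecast that the transition state would be central holds: the saddle point is central.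

Now the energies. What do the two sides have to say? The products against the reactants give a reaction energy that comes to -4.5 kcal/mol. For the way back the calculation has a 76.0 kcal/mol reverse barrier above the separate products. And how high is the forward climb? It comes out as a 71.6 kcal/mol barrier above the separate reactants. For this height, the blind forecast of 62.0 kcal/mol for the barrier came out 9.6 kcal/mol too low.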